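The question is which bonds are made and broken in the step `C[S@@:5](=[O:9])[CH2:6][CH2:8]C(=O)C(F)(F)F>>C[S:5][OH:9].O=C(C(F)(F)F)[CH:8]=[CH2:6]`, and what each molecule on its two sides is. The bond to be made is H8-O9, and the bonds to be broken are H8-C8 and C6-S5. The step drawn here, read from left to right, is a sulfoxide syn elimination. The one molecule on the left, `C[S@@:5](=[O:9])[CH2:6][CH2:8]C(=O)C(F)(F)F`, has S5 bonded to a methyl group, to O9 by a drawn double bond, and to the methylene carbon C6, and the drawing fixes the configuration at S5. C6 is bonded to C8, which carries H8, a second hydrogen and the carbonyl carbon of a trifluoromethyl ketone. Two molecules stand on the right. H8 passes from C8 to O9, and C6 is no longer bonded to S5. In `C[S:5][OH:9]`, a methyl group stands on S5, a drawn single bond joins S5 to O9, and O9 bears the former H8. The other product, `[CH2:6]=[CH:8]C(=O)C(F)(F)F`, is a trifluoromethyl vinyl ketone, in which C8-C6 rises to a double bond. C6 is now a terminal methylene carbon, and C8 bears one hydrogen and the carbonyl carbon. One set of geometries, optimised at B3LYP-D3(BJ)/def2-SVP, serves both levels; reaction energies are differences between the separate, relaxed molecules of the two sides; the comparison is of electronic energies in the gas phase. This step's reaction energy is 13.8 kcal/mol at B3LYP-D3(BJ)/def2-SVP and 19.1 kcal/mol at ωB97M-V/def2-TZVP; that is a shift of +5.3 kcal/mol. Within the class, over 87 counted steps, the same change of level shifts the reaction energy by +6.2 kcal/mol in the median, by +4.6 kcal/mol to +7.3 kcal/mol in eight of ten; this step, one of those counted, lies inside that span. Given a further step of the class, add 6.2 kcal/mol to its reaction energy at B3LYP-D3(BJ)/def2-SVP to estimate the one at ωB97M-V/def2-TZVP; 1.6 kcal/mol is the margin (how far that span reaches from its median); the margin tells how well the one level can stand in for the other in this class, not how accurate either is. Worked on this step, 13.8 kcal/mol plus 6.2 kcal/mol makes 20.0 kcal/mol; the value computed at ωB97M-V/def2-TZVP is 19.1 kcal/mol; the two values lie 0.9 kcal/mol apart, inside the margin.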